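The forecaster thought at once of a shift of the methylamino nitrogen across a three-carbon backbone. I set the structures down for myself before I follow that. The reactant is `[H]/N=C(\NC)C(N)=C(C)C`. With labels it is `[H]/[N:6]=[C:8](/[C:7](N)=[C:9](C)C)[NH:2]C`. The product is `CNC(C)(C)C(N)=C=N`.

I read the drawing. N2 carries a methyl group and a hydrogen. In the reactant N2 is bonded to C8. C8 is also double-bonded to N6 and single-bonded to C7. C7 carries an amino group and is double-bonded to C9. C9 carries two methyl groups. In the product N2 sits on C9. The bond N2-C9 forms. The bond N2-C8 breaks. The reacting atoms N2, C8, C7 and C9 close a ring of four atoms at the transition state.

Now the forecast. The forecaster reasoned that a shift of this kind through a four-membered arrangement should be a poor process as a purely orbital event. It reasoned that the lone pair on the nitrogen would help somewhat. The forecaster judged that the conjugation of the reactant would be lost on the way. It thought that the product's cumulated group would be the costlier functional group. It expected the two methyl groups on the receiving carbon to make the new bond harder to form. The forecaster concluded that the barrier should be high. The forecaster assumed an energy-consuming step, and it inferred that the transition state should look like the product. It pictured the old carbon-nitrogen bond as already long, and it pictured the new one as largely made yet still stretched.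

I move on to the geometry of the saddle point. I take the new bond by itself. The optimised structure has N2-C9 at 1.89 Å at the transition state. The forecast of 1.90 Å for N2-C9 is 0.01 Å longer than the calculated value and counts as a hit.

Next I take the bond that has to go. For reference, the calculation starts with N2-C8 at 1.37 Å at the reactant end of the path. At the top of the path I find N2-C8 at 1.52 Å at the transition state. On this distance, the forecast of 2.05 Å for N2-C8 is 0.53 Å longer than the calculated value.

How far has each bond come? I need a convention for that: bond orders are Wiberg bond orders in the IAO basis and charges are IAO charges, at B3LYP-D3(BJ)/def2-SVP. Counted this way, N2-C9 stands at 55% of its change in bond order at the transition state. For its partner, N2-C8 stands at 27% of its change in bond order. In the mean, the two forming and breaking bonds have made 41% of their change in bond order on average. As to where the saddle point lies, the blind forecast that the transition state would be late does not hold: the saddle point is central.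

I add the sequence. Along the path N2-C9 changes before N2-C8. The path runs in two stages through a single transition state, with no minimum between them.

The height is left. I fix the convention: barriers are counted from the minimum at the reactant end of the path; unless something else is named they are given in electronic energy, in the gas phase, at ωB97M-V/def2-TZVP//B3LYP-D3(BJ)/def2-SVP. The climb comes out as a 65.6 kcal/mol barrier in electronic energy above the minimum at the reactant end of the path at ωB97M-V/def2-TZVP//B3LYP-D3(BJ)/def2-SVP in the gas phase. Against that number, the blind forecast of 47.0 kcal/mol for the barrier in electronic energy above the minimum at the reactant end of the path at ωB97M-V/def2-TZVP//B3LYP-D3(BJ)/def2-SVP in the gas phase lies 18.6 kcal/mol under the calculated value.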